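In `CC/[C:1]([CH3:7])=[CH:9]/[C:4](C)=[O:2]>>CC[C:1](=[CH2:7])/[CH:9]=[C:4](/C)[OH:2]`, one bond has to be made, H7-O2, and one has to be broken, H7-C7. As drawn, from left to right, this step is a [1,5] sigmatropic shift of hydrogen from a methyl group, cis to the carbonyl group, to the oxygen of an enone or enal, giving a dienol. The reactant is an open-chain enone. Its carbonyl carbon C4 bears the doubly bonded oxygen O2, a methyl group and the alkene carbon C9, which carries one hydrogen. C9 is double-bonded to C1, and C1 carries an ethyl group and the methyl carbon C7. H7 is one of the three hydrogens on C7. The ethyl group stands trans to C4 across the C1-C9 double bond. H7 passes from C7 to O2. C7-C1 rises to a double bond, C1-C9 drops to a single bond, C9-C4 rises to a double bond, and C4-O2 drops to a single bond. The product has a terminal methylene group at C7 and a hydroxyl group at O2, and as drawn O2 stands cis to C1 across C9-C4. The two barriers are taken from the reactant at its lowest located minimum; one level serves throughout, B3LYP-D3(BJ)/def2-SVP, for geometries and harmonic frequencies too; free energies are for an ideal gas at 1 atm, 298.15 K; in this class one molecule passes through the saddle point. To reach a free energy of activation the electronic barrier is corrected for zero-point energy, for thermal enthalpy and, through minus the temperature times its change, for entropy. The correction of -2.1 kcal/mol carries this step's electronic barrier, 27.7 kcal/mol, to the barrier in free energy, 25.6 kcal/mol. 225 steps counted for the class: a median correction of -1.6 kcal/mol, four in five between -2.0 kcal/mol and -1.2 kcal/mol; this step's correction lies under that range. Expect a further step's barrier in free energy to be its electronic barrier less 1.6 kcal/mol, with a margin of 0.4 kcal/mol, as in at least four of five counted steps of the class. Applied here the rule yields 26.1 kcal/mol, the calculation 25.6 kcal/mol; that leaves 0.5 kcal/mol, which is outside the margin.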